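Start with what the forecaster had in front of it: the structures, the bonds that change, the level, the medium and the question. What did it lack? Every number of the calculation. Put yourself in the same seat for a moment. Here is the reaction as drawn: `Clc1ccc([C:5]#[N+:4][S-:7])cc1.CC(C)(C)[C:2]#[CH:3]>>CC(C)(C)[c:2]1[c:5](-c2ccc(Cl)cc2)[n:4][s:7][cH:3]1`.

The step drawn here, read from left to right, is a 1,3-dipolar cycloaddition of a nitrile sulfide to an alkyne. Partner A is `[S-:7][N+:4]#[C:5]c1ccc(Cl)cc1`, which bears N4, C5 and S7, and partner B is `[CH:3]#[C:2]C(C)(C)C`, which bears C2 and C3.

Now read the drawing with me. In partner A the chain runs from S7 through N4 to C5, and C5 carries the chlorophenyl ring. N4 bears the formal positive charge and S7 the formal negative one. In partner B a triple bond joins C2 and C3, C2 carries the tert-butyl group and C3 carries the hydrogen. Which bonds must form? C5-C2 forms and S7-C3 forms. The product holds a five-membered ring, with the tert-butyl group and the chlorophenyl ring on neighbouring atoms.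

What would somebody with only this drawing say? The forecaster reasoned that a nitrile sulfide should be a reactive dipole toward the alkyne, with a low electronic barrier. The forecaster argued that bringing two molecules together should cost translational and rotational freedom, and that this should lift the free-energy barrier above the electronic one. It expected the tert-butyl group on C2 to come close to the aryl ring on C5 and to push the barrier up somewhat.

And the two new bonds? The forecaster thought C5-C2 should run ahead because the nitrile carbon should carry the largest coefficient at its end of the dipole. It reasoned that S7 should be soft and large, and that S7-C3 should stay clearly longer than C5-C2 at the saddle point. The forecaster pictured a central transition state with both forming bonds extended and the ring partly closed.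

Now open the calculation. How high is the climb? Energies are given in free energy (harmonic, 1 M) at ωB97M-V/def2-TZVP//B3LYP-D3(BJ)/def2-SVP in the gas phase, unless something else is named, and a barrier is counted from the separated molecules. Take the plain electronic picture to begin with, where you meet a barrier in electronic energy above the separated molecules at B3LYP-D3(BJ)/def2-SVP in the gas phase that comes to 12.3 kcal/mol. The barrier in free energy (harmonic, 1 M) above the separated molecules in the gas phase, always with the saddle point and the minima on both sides as optimised at B3LYP-D3(BJ)/def2-SVP, comes to 22.4 kcal/mol at B3LYP-D3(BJ)/def2-SVP, 21.9 kcal/mol at B3LYP-D3(BJ)/6-31G(d), 27.5 kcal/mol at M06-2X/6-311+G(d,p), 23.7 kcal/mol at PBE0-D3(BJ)/def2-TZVP and 25.9 kcal/mol at ωB97M-V/def2-TZVP. The blind forecast of 25.0 kcal/mol for the barrier in free energy (harmonic, 1 M) above the separated molecules at ωB97M-V/def2-TZVP//B3LYP-D3(BJ)/def2-SVP in the gas phase lies 0.9 kcal/mol under the calculated value and counts as a hit.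

What does each partner pay on the way up? Each must change shape: the electronic distortion energy of partner A at B3LYP-D3(BJ)/def2-SVP in the gas phase, 15.1 kcal/mol, is larger than that of partner B, 13.5 kcal/mol. Against that stands an electronic interaction energy of -16.4 kcal/mol between the two distorted partners at the transition state at B3LYP-D3(BJ)/def2-SVP in the gas phase. And the frontier orbitals of the two molecules? The gap from the HOMO of partner B to the LUMO of partner A at B3LYP-D3(BJ)/def2-SVP, 5.1 eV, is smaller than the gap from the HOMO of partner A to the LUMO of partner B at B3LYP-D3(BJ)/def2-SVP, 7.2 eV. The step as a whole comes with a -66.5 kcal/mol reaction energy in free energy (harmonic, 1 M) between the separate, relaxed molecules of the two sides at ωB97M-V/def2-TZVP//B3LYP-D3(BJ)/def2-SVP in the gas phase.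

How long are the two new bonds at the saddle point? The optimised structure has C5-C2 measuring 2.46 Å at the transition state. The forecast of 2.25 Å for C5-C2 is 0.21 Å shorter than the calculated value. On the sulfur side you find S7-C3 measuring 2.58 Å. The forecast of 2.60 Å for S7-C3 is 0.02 Å longer than the calculated value and counts as a hit. For scale, look at the ring once made: C5-C2 measuring 1.45 Å at the product end of the path and S7-C3 measuring 1.72 Å.

Next, the bonding. The bond orders are of Wiberg's kind, in the IAO basis and the charges are IAO charges, at B3LYP-D3(BJ)/def2-SVP. For the new bonds you read a bond order of 0.22 for C5-C2 at the transition state and a bond order of 0.28 for S7-C3. For the bonds already present in the partners you read a bond order of 2.16 for C5-N4 and a bond order of 2.59 for C2-C3. Follow S7 along the path: a charge of -0.09 e on S7 at the reactant end of the path, then a charge of 0.08 e on S7 at the transition state.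

How far has each new bond come? C5-C2 has covered 18% of the way to its product bond order, and S7-C3 has covered 23% of the way to its product bond order. The forecast that C5-C2 would run ahead does not hold: by bond order, S7-C3 is slightly ahead. On average the two forming bonds stand at 20% of their change in bond order. And the path as a whole? The path has a single stage. The blind forecast that the transition state would be central does not hold: the saddle point is early.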